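Groups on the reacting atoms, as drawn in `CCC(=O)[C:8](/[CH:3]=[CH:2]/COC[CH:4]=[CH2:6])=[CH2:9]>>CCC(=O)[C:8]1=[CH:3][C@H:2]2COC[C@@H:4]2[CH2:6][CH2:9]1`: C8 carries the propanoyl ketone, C3 carries only hydrogen, C2 and C4 each hold one end of the tether (a methylene, an ether oxygen, another methylene), and C6 and C9 are methylene ends.

The step drawn here, read from left to right, is an intramolecular Diels-Alder reaction.

Two bonds form, C2-C4 and C9-C6. C3-C8 rises to a double bond, while C2-C3, C8-C9 and C4-C6 each drop to a single bond. The product is a six-membered carbon ring with the ketone still on it, fused to a five-membered ether ring. At the transition state the ring fusion is trans.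

What would one guess from that? The forecaster reasoned that the acyl group on C8 would lower the diene's unoccupied orbital, but that the plain terminal alkene would give only moderate electronic matching. It reasoned that the tether would hold the alkene over the diene and pay the entropic cost up front. The forecaster thought that the short tether would pinch the geometry at C2 and C4 and push the electronic barrier up. It reasoned that the trans arrangement would keep the tether clear of the ketone. For the overall energy, the forecaster reasoned that trading two pi bonds for two sigma bonds would make the step strongly exothermic. It expected the product to keep its carbonyl conjugation, and it judged that the ring fusion would cost only a small penalty.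

Now the numbers. For all that comes next, energies are given in electronic energy at ωB97M-V/def2-TZVP//B3LYP-D3(BJ)/def2-SVP in the gas phase and a barrier is counted from the reactant at its lowest located minimum, unless something else is named.

Start with the bare number: the saddle point stands at a barrier of 23.8 kcal/mol at ωB97M-V/def2-TZVP//B3LYP-D3(BJ)/def2-SVP in the gas phase, in electronic energy, above the reactant at its lowest located minimum. On that climb, the blind forecast of 23.0 kcal/mol for the barrier in electronic energy above the reactant at its lowest located minimum at ωB97M-V/def2-TZVP//B3LYP-D3(BJ)/def2-SVP in the gas phase proved 0.8 kcal/mol too low, which counts as a hit.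

Now up the ladder of energy kinds. Next comes a barrier of 24.8 kcal/mol at ωB97M-V/def2-TZVP//B3LYP-D3(BJ)/def2-SVP in the gas phase, in electronic energy with zero-point energy, above the reactant at its lowest located minimum. The rung after it shows a barrier of 23.5 kcal/mol at ωB97M-V/def2-TZVP//B3LYP-D3(BJ)/def2-SVP in the gas phase, in enthalpy, above the reactant at its lowest located minimum. At B3LYP-D3(BJ)/def2-SVP in the gas phase, enthalpy in place of electronic energy moves the barrier, counted from the reactant at its lowest located minimum, by 0.3 kcal/mol: the two values count as about the same. The harmonic free-energy rung shows a barrier of 27.9 kcal/mol at ωB97M-V/def2-TZVP//B3LYP-D3(BJ)/def2-SVP in the gas phase, in free energy (harmonic, 1 atm), above the reactant at its lowest located minimum. At B3LYP-D3(BJ)/def2-SVP in the gas phase, free energy (harmonic, 1 atm) in place of electronic energy raises the barrier, counted from the reactant at its lowest located minimum, by 4.1 kcal/mol.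

Note to self on low modes: the treatment after Grimme gives each vibration an entropy between that of a harmonic oscillator and that of a free rotor, the softer the vibration the closer to the rotor, while zero-point energy and enthalpy stay harmonic. That treatment gives a barrier of 26.7 kcal/mol at ωB97M-V/def2-TZVP//B3LYP-D3(BJ)/def2-SVP in the gas phase, in free energy (low modes after Grimme, 1 atm), above the reactant at its lowest located minimum.

Last rung, the standard state: the harmonic version gives a barrier of 27.9 kcal/mol at ωB97M-V/def2-TZVP//B3LYP-D3(BJ)/def2-SVP in the gas phase, in free energy (harmonic, 1 M), above the reactant at its lowest located minimum, and the low-mode version gives a barrier of 26.7 kcal/mol at ωB97M-V/def2-TZVP//B3LYP-D3(BJ)/def2-SVP in the gas phase, in free energy (low modes after Grimme, 1 M), above the reactant at its lowest located minimum.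

From where is all this counted? A second zero sits on the path itself, and from it comes a barrier of 21.2 kcal/mol at ωB97M-V/def2-TZVP//B3LYP-D3(BJ)/def2-SVP in the gas phase, in electronic energy, above the minimum at the reactant end of the path.

Now where the step leads. The step has a reaction energy of -39.7 kcal/mol at ωB97M-V/def2-TZVP//B3LYP-D3(BJ)/def2-SVP in the gas phase, in electronic energy, between the reactant and the product, each at its lowest located minimum. The blind forecast of -36.0 kcal/mol for the reaction energy in electronic energy between the reactant and the product, each at its lowest located minimum at ωB97M-V/def2-TZVP//B3LYP-D3(BJ)/def2-SVP in the gas phase proved 3.7 kcal/mol too high. The path has a reaction energy of -42.3 kcal/mol at ωB97M-V/def2-TZVP//B3LYP-D3(BJ)/def2-SVP in the gas phase, in electronic energy, between the minima at the two ends of the path. The same path has a reaction energy of -39.5 kcal/mol at B3LYP-D3(BJ)/def2-SVP in the gas phase, in electronic energy, between the minima at the two ends of the path.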